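The reactant `C[C:8]1=[C:9](c2cccc([N+](=O)[O-])c2)[CH2:6][O:5][S@:2](=O)[CH2:7]1` is a six-membered ring with sulfur and oxygen bonded to each other inside it. A methyl group sits on C8 and a phenyl ring bearing a nitro group sits on C9, and these two carbons share the double bond of the ring. The methylene carbon C6 stands next to C9 and carries O5. The methylene carbon C7 stands next to C8 and carries S2, which also holds an oxygen outside the ring. The step as drawn is `C[C:8]1=[C:9](c2cccc([N+](=O)[O-])c2)[CH2:6][O:5][S@:2](=O)[CH2:7]1>>C[C:8]([C:9](c1cccc([N+](=O)[O-])c1)=[CH2:6])=[CH2:7].O=[S:2]=[O:5]`. Two bonds break, C7-S2 and C6-O5. In the drawn products, C7-C8 and C9-C6 rise to double bonds, C8-C9 drops to a single bond, and O5-S2 rises to a double bond. The step drawn here, read from left to right, is a retro-hetero-Diels-Alder loss of sulfur dioxide from a sultine to a diene.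

How high is the saddle point of this step? Does its height stay one number when the kind of energy changes, and when the level of theory changes? Barriers are counted from the reactant at its lowest located minimum; unless something else is named they are given in electronic energy, in the gas phase, at ωB97M-V/def2-TZVP//B3LYP-D3(BJ)/def2-SVP. The calculation gives the step a barrier of 22.7 kcal/mol in electronic energy above the reactant at its lowest located minimum at ωB97M-V/def2-TZVP//B3LYP-D3(BJ)/def2-SVP in the gas phase.

Counted with zero-point energy, the step has a barrier of 21.0 kcal/mol in electronic energy with zero-point energy above the reactant at its lowest located minimum at ωB97M-V/def2-TZVP//B3LYP-D3(BJ)/def2-SVP in the gas phase. Enthalpy comes next, with a barrier of 21.0 kcal/mol in enthalpy above the reactant at its lowest located minimum at ωB97M-V/def2-TZVP//B3LYP-D3(BJ)/def2-SVP in the gas phase. The free energy of activation is the difference in Gibbs free energy between the transition state and the reactant, the quantity that enters the rate of a step. The harmonic treatment yields a barrier of 21.3 kcal/mol in free energy (harmonic, 1 atm) above the reactant at its lowest located minimum at ωB97M-V/def2-TZVP//B3LYP-D3(BJ)/def2-SVP in the gas phase. Treating the low modes after Grimme yields a barrier of 21.1 kcal/mol in free energy (low modes after Grimme, 1 atm) above the reactant at its lowest located minimum at ωB97M-V/def2-TZVP//B3LYP-D3(BJ)/def2-SVP in the gas phase. With the standard state changed, the harmonic treatment gives a barrier of 21.3 kcal/mol in free energy (harmonic, 1 M) above the reactant at its lowest located minimum at ωB97M-V/def2-TZVP//B3LYP-D3(BJ)/def2-SVP in the gas phase. The treatment after Grimme, on that same standard state, gives a barrier of 21.1 kcal/mol in free energy (low modes after Grimme, 1 M) above the reactant at its lowest located minimum at ωB97M-V/def2-TZVP//B3LYP-D3(BJ)/def2-SVP in the gas phase.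

Side by side, the barrier in electronic energy above the reactant at its lowest located minimum in the gas phase, always with the saddle point and the minima on both sides as optimised at B3LYP-D3(BJ)/def2-SVP, comes to 17.6 kcal/mol at B3LYP-D3(BJ)/def2-SVP, 19.0 kcal/mol at B3LYP/6-31G(d), 25.2 kcal/mol at M06-2X/6-311+G(d,p) and 22.7 kcal/mol at ωB97M-V/def2-TZVP. Each of these levels can be compared with the level of the optimisation. Set against B3LYP-D3(BJ)/def2-SVP, B3LYP/6-31G(d)//B3LYP-D3(BJ)/def2-SVP raises the barrier, counted from the reactant at its lowest located minimum, by 1.4 kcal/mol, both in electronic energy in the gas phase. In the same manner, set against B3LYP-D3(BJ)/def2-SVP, M06-2X/6-311+G(d,p)//B3LYP-D3(BJ)/def2-SVP raises the barrier, counted from the reactant at its lowest located minimum, by 7.6 kcal/mol, both in electronic energy in the gas phase.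

Where does the step lead, on the way to the diene `C=C(C)C(=C)c1cccc([N+](=O)[O-])c1` and sulfur dioxide `O=S=O`? The step shows a reaction energy of 5.4 kcal/mol in electronic energy between the minima at the two ends of the path at B3LYP-D3(BJ)/def2-SVP in the gas phase. The path ends with a reaction energy of 3.8 kcal/mol in electronic energy between the minima at the two ends of the path at ωB97M-V/def2-TZVP//B3LYP-D3(BJ)/def2-SVP in the gas phase.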